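In `[CH:3]#[N+:1][S-:6].C[CH:9]=[O:7]>>C[C@H:9]1[CH:3]=[N:1][S:6][O:7]1`, a single hydrogen sits on C3, next to N1, and a hydrogen and a methyl group sit on the aldehyde carbon C9, next to O7. The step drawn here, read from left to right, is a 1,3-dipolar cycloaddition of a nitrile sulfide to a carbonyl group. This way round is one of two ways in which these two partners could add; calculation alone does not settle which way such partners take in an experiment. The nitrile sulfide is a chain of three atoms, C3, N1 and S6, drawn with a formal positive charge on N1 and a formal negative charge on S6. Two bonds form: C3-C9 joins the carbon end of the chain to the carbonyl carbon, and S6-O7 joins the sulfur end to the carbonyl oxygen. The triple bond C3-N1 becomes a double bond, and C9-O7 drops to a single bond. New in `C[C@H:9]1[CH:3]=[N:1][S:6][O:7]1` is a five-membered ring, in which C9 is a stereocentre bearing C3, O7, its methyl group and its hydrogen, and N1 and S6 carry formal charges no longer. Both barriers are electronic energies in the gas phase, counted from the separated molecules, on geometries from B3LYP-D3(BJ)/def2-SVP. At B3LYP-D3(BJ)/def2-SVP this step's barrier is 13.8 kcal/mol, at ωB97M-V/def2-TZVP 18.4 kcal/mol: a move by +4.6 kcal/mol. Computed alike, 52 steps of its class show a median move of +3.0 kcal/mol; the middle eight tenths reach from +2.0 kcal/mol to +4.0 kcal/mol: this step lies over the upper end of that span. What carries over to a next step computed alike is the barrier at B3LYP-D3(BJ)/def2-SVP plus the class's median, with an allowance of 1.0 kcal/mol, as an estimate of the barrier at ωB97M-V/def2-TZVP: in the class itself that held for eight of ten or more of the steps. Before anything is added, this step's two barriers stand 4.6 kcal/mol apart; with the median added the sum reads 16.8 kcal/mol and misses by 1.6 kcal/mol: outside the allowance. The 52 steps counted do not include this step.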